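`C[Si](C)(C)[C:6]1=[CH:3][C:1](=O)[CH2:8]1`

The reactant is a four-membered ring carrying a ketone and a trimethylsilyl group. The trimethylsilyl group stands on C6, one end of the ring double bond. C3, the other end of that double bond, bears a hydrogen and is joined to the carbonyl carbon C1. C8 is a methylene group that links C1 back to C6. The step as drawn is `C[Si](C)(C)[C:6]1=[CH:3][C:1](=O)[CH2:8]1>>C[Si](C)(C)[C:6]([CH:3]=[C:1]=O)=[CH2:8]`. C1-C8 breaks. C1-C3 rises to a double bond, C6-C8 rises to a double bond, and C3-C6 drops to a single bond. The silicon stays on C6 and the oxygen stays on C1 on both sides of the arrow, and the open chain runs from C8 through C6 and C3 to C1. The step drawn here, read from left to right, is an electrocyclic ring opening of a cyclobutenone to a vinylketene.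

How high is the barrier of this step? What becomes of that number when the kind of energy changes, and what becomes of it when other levels are applied to the same geometries? And where does the path end relative to its start?

Unless something else is named, an energy here is an electronic energy at ωB97M-V/def2-TZVP on geometries from B3LYP-D3(BJ)/def2-SVP in the gas phase, and a barrier is counted from the reactant at its lowest located minimum. The calculation assigns the ring opening a 29.0 kcal/mol barrier in electronic energy above the reactant at its lowest located minimum at ωB97M-V/def2-TZVP//B3LYP-D3(BJ)/def2-SVP in the gas phase. The vibrations come in next, and the same saddle point shows a 27.2 kcal/mol barrier in electronic energy with zero-point energy above the reactant at its lowest located minimum at ωB97M-V/def2-TZVP//B3LYP-D3(BJ)/def2-SVP in the gas phase. Thermal terms bring the ring opening to a 27.2 kcal/mol barrier in enthalpy above the reactant at its lowest located minimum at ωB97M-V/def2-TZVP//B3LYP-D3(BJ)/def2-SVP in the gas phase. The next entry in the series is a 27.0 kcal/mol barrier in free energy (harmonic, 1 atm) above the reactant at its lowest located minimum at ωB97M-V/def2-TZVP//B3LYP-D3(BJ)/def2-SVP in the gas phase. In the treatment of low modes after Grimme, the entropy of each vibration lies between that of a harmonic oscillator and that of a free rotor, closer to the rotor the softer the vibration, while zero-point energy and enthalpy stay harmonic. This treatment yields a 27.1 kcal/mol barrier in free energy (low modes after Grimme, 1 atm) above the reactant at its lowest located minimum at ωB97M-V/def2-TZVP//B3LYP-D3(BJ)/def2-SVP in the gas phase. The standard state comes last, with a 27.0 kcal/mol barrier in free energy (harmonic, 1 M) above the reactant at its lowest located minimum at ωB97M-V/def2-TZVP//B3LYP-D3(BJ)/def2-SVP in the gas phase standing beside a 27.1 kcal/mol barrier in free energy (low modes after Grimme, 1 M) above the reactant at its lowest located minimum at ωB97M-V/def2-TZVP//B3LYP-D3(BJ)/def2-SVP in the gas phase.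

The geometries now stay fixed while the method changes. The barrier in electronic energy above the reactant at its lowest located minimum in the gas phase, always with the saddle point and the minima on both sides as optimised at B3LYP-D3(BJ)/def2-SVP, comes to 26.1 kcal/mol at B3LYP-D3(BJ)/def2-SVP, 28.5 kcal/mol at M06-2X/6-311+G(d,p), 30.2 kcal/mol at M06-2X/6-31G(d) and 29.0 kcal/mol at ωB97M-V/def2-TZVP. Each of the other two methods can also be set against the method of the geometries. Going from B3LYP-D3(BJ)/def2-SVP to M06-2X/6-311+G(d,p)//B3LYP-D3(BJ)/def2-SVP, in electronic energy in the gas phase, raises the barrier, counted from the reactant at its lowest located minimum, by 2.4 kcal/mol. Likewise, going from B3LYP-D3(BJ)/def2-SVP to M06-2X/6-31G(d)//B3LYP-D3(BJ)/def2-SVP, in electronic energy in the gas phase, raises the barrier, counted from the reactant at its lowest located minimum, by 4.1 kcal/mol.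

What remains is the far end of the path, the open chain. The ring opening has a reaction energy of 0.1 kcal/mol in electronic energy between the minima at the two ends of the path at ωB97M-V/def2-TZVP//B3LYP-D3(BJ)/def2-SVP in the gas phase. The same path also has a reaction energy of -1.9 kcal/mol in electronic energy between the minima at the two ends of the path at B3LYP-D3(BJ)/def2-SVP in the gas phase.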